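In `C[S:2]C(F)(F)F.N#Cc1cccc([C:9](=[O:8])[O:1][OH:4])c1>>C[S@:2](C(F)(F)F)=[O:4].N#Cc1cccc([C:9]([OH:8])=[O:1])c1`, the bonds to make are S2-O4 and H4-O8, and the bonds to break are O4-H4 and O4-O1. As drawn, from left to right, this step is an oxidation of a sulfide or thiophene at sulfur by a peracid.

Two molecules stand on the left. The sulfide `C[S:2]C(F)(F)F` has S2 with two neighbours, both carbon: a methyl group and a trifluoromethyl group, whose carbon bears three fluorines. S2 carries no oxygen yet. The peracid `N#Cc1cccc([C:9](=[O:8])[O:1][OH:4])c1` is a benzene ring with two substituents, a cyano group and the peracid group, on ring carbons that have one ring carbon between them. In the peracid group the chain runs from the ring to C9, then on to O1, O4 and H4. C9 also carries O8 through a double bond. O4 is the terminal oxygen of the peroxide link, bonded to O1 and H4 and to nothing else.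

The oxygen that reaches sulfur is O4, so O4 gives up both of its bonds, O4-O1 and O4-H4, and takes S2-O4 as its one new bond. H4 ends on O8, within the same molecule, through the new bond H4-O8. At C9 the two carbon-oxygen bonds trade roles: O1-C9 rises to a double bond and C9-O8 drops to a single bond. The cyano group, the ring, the methyl group and the trifluoromethyl group keep all their bonds.

What comes out is the sulfoxide `C[S@@:2](=[O:4])C(F)(F)F`, with S2 now bearing O4 and drawn as a stereocentre, and the carboxylic acid `N#Cc1cccc([C:9](=[O:1])[OH:8])c1`, with O8 as the hydroxyl oxygen on C9.

Gas phase, electronic energies, barriers from the separated molecules; the geometries come from B3LYP-D3(BJ)/def2-SVP. -3.5 kcal/mol: by so much this step's barrier moves from B3LYP/def2-SVP, 13.5 kcal/mol, to B3LYP-D3(BJ)/def2-SVP, 10.0 kcal/mol. Over 68 steps of the class, computed alike, that change has a median of -3.8 kcal/mol; its middle eight tenths run from -5.6 kcal/mol to -3.2 kcal/mol: this step lies inside that span. A next step of this class computed alike: its barrier at B3LYP/def2-SVP plus the class's median, give or take 1.8 kcal/mol, is what to expect at B3LYP-D3(BJ)/def2-SVP: it held in eight of ten or more of these steps. For this step the sum is 9.7 kcal/mol and the barrier at B3LYP-D3(BJ)/def2-SVP 10.0 kcal/mol: 0.3 kcal/mol apart, within the allowance; without the median added the miss is 3.5 kcal/mol; this step is itself among the 68 steps counted.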